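A: Every bond stays in place across this step, and the start and the end share one drawing.

`O=S(Nc1cc(c(cc1)[O:2][C@@H:5]1[CH2:8][CH2:4][C@@H:3]([N:7](C)C)[CH2:1][CH2:6]1)-c1c2c([nH]cc2)c(n(c1)C)=O)(=O)CC`

B: The stereocentres at C5 and C3 also stay as drawn. The moving part is the saturated carbon ring C5-C6-C1-C3-C4-C8, where C6, C1, C4 and C8 each carry two hydrogens and C5 and C3 each carry one.

A: What sits on that ring?

B: C5 carries O2, an ether oxygen leading to a benzene ring. C3, opposite C5 across the ring, carries N7 with its methyl groups. C6 and C1 form one side between these substituted carbons, and C4 and C8 form the other.

A: And the benzene ring?

B: Beside the carbon holding O2, it bears a fused ring pair, a pyridone with a methyl group on its nitrogen joined to a pyrrole with a free nitrogen hydrogen. Opposite the carbon holding O2, it bears an ethylsulfonyl amide. All of this travels with O2 while the saturated ring moves.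

A: What happens here is a cyclohexane ring leaving its chair.

B: Where do the geometries and energies come from?

A: Energies and coordinates were computed with OrbMol v2 (a neural network potential).

B: Which chair does the ring leave, and what shape does it reach?

A: The chair is the one in which O2 on C5 is axial and N7 on C3 is axial. From the chair the ring passes to a twist-boat.

B: Is that chair the lower of the pair?

A: Whether this chair is the lower of the two was not computed.

B: How far does the ring pucker along the path?

A: The total pucker of the ring goes from 0.58 Å in the chair to 0.59 Å in the transition state and to 0.79 Å in the twist-boat.

B: What does the step cost?

A: The scale is gas-phase electronic energy, from the starting minimum, save where noted.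

B: The step takes a climb of 11.5 kcal/mol in electronic energy to the saddle point and carries a free energy barrier of 12.1 kcal/mol at 298 K (low modes treated after Grimme).

A: The path started from one initial conformer.

B: Where does the far minimum sit?

A: The second minimum sits 5.2 kcal/mol above the first in electronic energy. In free energy at 298 K, the end minus the start is 5.4 kcal/mol. That leaves 6.3 kcal/mol in electronic energy for the reverse step.

B: What stands behind these energies?

A: The potential mimics ωB97M-V with def2-TZVPD.

B: What lies outside this path?

A: Other ways out of this chair, and the other chair, were not computed.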